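`COC(=O)[N-:3]/[N+:6](C)=[N:2]/C.[CH:5]#[CH:1]`

Bonds to make: N2-C5 and N3-C1. Neither exists in the starting pair, and each one joins an end of the nitrogen chain in `C/[N:2]=[N+:6](\C)[N-:3]C(=O)OC` to a carbon of `[CH:5]#[CH:1]`. Bonds to weaken: N2-N6 is drawn double in the open chain and drops to a single bond in the ring, and C5-C1 is drawn triple in the alkyne and double in `COC(=O)N1C=CN(C)N1C`. No atom leaves, and nothing on the list breaks outright.

Note to self, read the chain carefully. It runs N3, N6, N2. N3 carries the formal minus charge and the methoxycarbonyl group. N6, in the middle, carries the formal plus charge and a methyl group. N2 carries a methyl group too. C5 and C1 each carry one hydrogen, so the two carbons are alike as drawn, while the two nitrogen ends bear different groups. Closing both new bonds gives a ring of five atoms, in the order N3, N6, N2, C5, C1, and the product as drawn has no formal charges left.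

Open questions. How high is the barrier? Where on the path does the transition state lie? Do the two new bonds change as a pair or one after the other? Is there any stop between the starting pair and the ring?

Conventions, so I can trust these notes later. What follows is electronic energy at B3LYP-D3(BJ)/def2-SVP in the gas phase wherever nothing else is named, with each barrier counted from the complex of the two partners. Also, the bond orders are of Wiberg's kind, in the IAO basis.

Now walk the path from the reactant end. The things to watch are the two gaps, N2 to C5 and N3 to C1, each with its bond order. 4% into the stretch of the path in which the bonds change, the electronic energy at B3LYP-D3(BJ)/def2-SVP in the gas phase stands at 9.6 kcal/mol above the complex of the two partners; N2-C5 is 2.57 Å long (bond order 0.07), N3-C1 is 2.61 Å long (0.06).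

Next, the saddle point itself, and where it sits. The transition state comes at 41% of the stretch of the path in which the bonds change, and judged by how far the bond changes have come, the transition state is early.

How high is it? The calculation arrives at a barrier in electronic energy above the complex of the two partners at B3LYP-D3(BJ)/def2-SVP in the gas phase that comes to 16.9 kcal/mol. Right beside it stands a barrier in electronic energy above the complex of the two partners at ωB97M-V/def2-TZVP//B3LYP-D3(BJ)/def2-SVP in the gas phase that comes to 19.2 kcal/mol.

Past the saddle point, back to the same two gaps and their bond orders. 50% into the stretch of the path in which the bonds change, the electronic energy at B3LYP-D3(BJ)/def2-SVP in the gas phase stands at 15.6 kcal/mol above the complex of the two partners; N2-C5 is 2.03 Å long (bond order 0.47), N3-C1 is 2.09 Å long (0.41).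

Now the question of sequence, which the two differently substituted nitrogen ends make worth asking. Do the two new bonds keep pace at the saddle point? N2-C5 and N3-C1 are about equally far along at the transition state. Each bond also has its own midpoint along the path: N2-C5 reaches half of its change at 55% of the stretch of the path in which the bonds change, and N3-C1 reaches half of its change at 57% of that stretch.

Last question on my list: does anything sit between the starting pair and the ring? The path has a single stage.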